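The question: what barrier does the step `[C-:7]#[O+:5].C/C=[C:4](\O)[NH:2]C>>C/C=[C:4](\O)[C:7](=[O:5])[NH:2]C` have in each of two kinds of calculation on one set of geometries, and what does that say for a next step of its class? In `C/C=[C:4](\O)[NH:2]C`, C4 carries a hydroxyl group, N2 and a double bond to a carbon that bears a hydrogen and a methyl group, while N2 bears a hydrogen and a methyl group of its own. `[C-:7]#[O+:5]` is carbon monoxide, with a formal negative charge on C7 and a formal positive charge on O5. In this step a carbon-carbon bond forms, a carbon-nitrogen bond forms, a carbon-nitrogen bond breaks and a carbon-oxygen triple bond becomes a double bond; the steps of its class, steps that start from two molecules, taken from a public data set and computed anew, all share this pattern of bonds between the same elements. Membership goes by the changing bonds and by which of them share an atom, not by what else the molecules bear; the largest member has 10 non-hydrogen atoms. In this step C7-C4 forms and N2-C7 forms, while N2-C4 breaks. Both new bonds end at C7, and the bond that breaks is the one that joined their other two ends, C4 and N2. C7-O5 is triple in the reactant and double in the product. At the saddle point three of the four labelled atoms form a ring, and the fourth lies outside it. What is new in `C/C=[C:4](\O)[C:7](=[O:5])[NH:2]C` is a carbonyl carbon, C7, bonded to C4 and N2: N2 is now an amide nitrogen, and C4 bears C7 in place of N2. The geometries come from B3LYP-D3(BJ)/def2-SVP; the barriers, electronic energies in the gas phase, count from the separated molecules. At B3LYP-D3(BJ)/def2-SVP this step's barrier is 64.3 kcal/mol, at ωB97M-V/def2-TZVP 77.1 kcal/mol: a move by +12.8 kcal/mol. That move has a median of +8.7 kcal/mol in its class (68 steps computed alike) and runs from +6.4 kcal/mol to +11.5 kcal/mol in eight of ten: this step lies over the upper end of that span. For a next step of this class computed alike: add the class's median to the barrier at B3LYP-D3(BJ)/def2-SVP and allow for 2.8 kcal/mol: in eight of ten or more of these steps the sum lay that near the barrier at ωB97M-V/def2-TZVP. Taken as it is, this step's barrier at B3LYP-D3(BJ)/def2-SVP misses the one at ωB97M-V/def2-TZVP by 12.8 kcal/mol; with the median added it reads 73.0 kcal/mol and misses by 4.1 kcal/mol: outside the allowance. This step is itself among the 68 steps counted.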